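Take the bonds that have to be made in `CC/[CH:4]=[N+:3](/C)[O-:7].COC[CH:9]=[CH2:2]>>CC[C@H:4]1[N:3](C)[O:7][CH2:2][C@@H:9]1COC`: C4-C9 and O7-C2 are the two new ones. You can read both off the drawing, and neither is there on the left-hand side. Now look at what they start from. C4 and N3 share a double bond, N3 carries a formal plus charge, and O7 carries a formal minus charge. C4 also holds the ethyl group and one hydrogen, while N3 holds a methyl group. In the other molecule, C9 and C2 share a double bond. C9 holds the methoxymethyl group, and C2 is a methylene end.

As drawn, from left to right, this step is a 1,3-dipolar cycloaddition of a nitrone to an alkene.

Now read the right-hand side. C4-N3 drops to a single bond, and C9-C2 drops to a single bond as well. Trace the links around and you get a five-membered ring: C4 to N3, N3 to O7, O7 to C2, C2 to C9, and C9 back to C4. The formal charges are gone from the drawing, and C4 and C9 are both drawn with a defined configuration. The ethyl group stays on C4, the methoxymethyl group on C9 and the methyl group on N3. The transition state in this calculation is the endo one, with methoxymethyl as the reference group, and its reacting atoms form a ring of five.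

A word on how to read what comes: unless something else is named, an energy here is an electronic energy at B3LYP-D3(BJ)/def2-SVP in the gas phase and a barrier is counted from the complex of the two partners. Bond orders are Wiberg bond orders in the IAO basis and charges are IAO charges.

How far apart do you find C4 and C9, and O7 and C2, at the reactant side of the stretch? In the calculation, the point at 3% of the stretch of the path in which the bonds change has an electronic energy at B3LYP-D3(BJ)/def2-SVP in the gas phase of 5.4 kcal/mol above the complex of the two partners, with 2.69 Å for C4-C9 (bond order 0.06), 2.55 Å for O7-C2 (0.08).

Where does the transition state lie? On the computed path, the transition state lies at 51% of the stretch of the path in which the bonds change.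

How high does it stand? The calculation gives a 15.5 kcal/mol barrier at B3LYP-D3(BJ)/def2-SVP in the gas phase, in electronic energy, above the complex of the two partners, and beside it stands an 18.5 kcal/mol barrier at ωB97M-V/def2-TZVP//B3LYP-D3(BJ)/def2-SVP in the gas phase, in electronic energy, above the complex of the two partners.

Is that transition state early or late? Early or late is judged here by the bond orders: on average the two forming bonds have come 40% of their way at the transition state (early under 40%, late over 60%), which makes it central; the place on the way, in per cent of the stretch, is a second measure. The path runs in one stage.

Past the saddle point, what do you find at C4-C9 and O7-C2? Along the computed path, the point at 73% of the stretch of the path in which the bonds change has an electronic energy at B3LYP-D3(BJ)/def2-SVP in the gas phase of 7.9 kcal/mol above the complex of the two partners, with 1.87 Å for C4-C9 (bond order 0.73), 1.86 Å for O7-C2 (0.66). The path goes on beyond the point at 73% of that stretch: the energy there is still 29.5 kcal/mol above the minimum at the product end of the path. The computed step has a -21.6 kcal/mol reaction energy at B3LYP-D3(BJ)/def2-SVP in the gas phase, in electronic energy, between the minima at the two ends of the path.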